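Take a look at the reaction on the board: `C[C@H:3]([CH2:7]C#N)[N+:6](C)(C)[O-:1]>>C/[CH:3]=[CH:7]/C#N.C[N:6](C)[OH:1]`. Which bonds have to be made and broken? H7-O1 forms, H7-C7 breaks, C3-N6 breaks, and C7-C3 rises to a double bond. You can read each of these changes off the labels.

Now walk through the reactant, `C[C@H:3]([CH2:7]C#N)[N+:6](C)(C)[O-:1]`. C3 carries a methyl group, one hydrogen and N6, and it is the stereocentre of the molecule as drawn. N6 carries two methyl groups besides C3 and holds O1 by a single bond; N6 has the positive formal charge and O1 the negative one. C7 is the neighbour of C3, a methylene carbon with the cyano group on it, and H7 is one of its two hydrogens.

What does O1 have to reach? Go along the chain from O1: N6, then C3, then C7, then H7. No second reactant stands on the left of the arrow, so O1 takes H7 from within its own molecule.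

Where do the atoms end up? One product is `C/[CH:3]=[CH:7]/C#N`: C3 and C7 are joined by the double bond, the methyl group on C3 and the cyano group on C7 stand trans across it, and C3 is no longer a stereocentre. The other product is `C[N:6](C)[OH:1]`: N6 keeps its two methyl groups and O1, O1 now bears the former H7, and both formal charges are gone.

So how high is the pass that lies between these two ends?

No structure was relaxed in a solvent: each number there rests on single points at the gas-phase geometries and is set against the gas phase; energies are electronic, at B3LYP-D3(BJ)/def2-SVP, the barrier counted from the minimum at the reactant end of the path; 0.5 kcal/mol or less counts as about the same.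

For the passage of H7 from C7 to O1, the calculation finds a barrier of 11.7 kcal/mol in the gas phase.

For acetonitrile, the conductor-like model raises the barrier by 0.7 kcal/mol; SMD lowers it by 0.8 kcal/mol.

For toluene, the conductor-like model raises the barrier by 0.5 kcal/mol; SMD lowers it by 0.8 kcal/mol: the first counts as about the same as in the gas phase.

Acetonitrile and toluene leave the barrier about where the other does, 0.2 kcal/mol apart, both in the conductor-like model.

By charge is meant the IAO charge.

The named atoms are O1 and N6 of the oxide group, C3 with its methyl group, C7 with its cyano group, and H7; at them H7-O1 forms, H7-C7 breaks, C3-N6 breaks, and C7-C3 rises to a double bond.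

Signs aside, the named atoms bear about as much charge at the transition state as at the reactant end of the path.

In every 100 steps computed alike whose named atoms bear about as much charge, signs aside, at the transition state, acetonitrile in the conductor-like model lowers the barrier in 48, raises it in 17 and leaves it about the same in 35: this step belongs to the 17 with the higher barrier; in SMD acetonitrile lowers this step's barrier.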